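Look at what sits around the reacting atoms. On the left stands `[CH2-:8]/[N+:3](C)=[CH:9]\[C:7](C)=O`: N3 carries a methyl group, C8 is a bare methylene end with a formal negative charge, and C9 holds one hydrogen and an acetyl group, attached through C7. Its partner is `[CH2:1]=[C:6](C)C(C)=O`: C1 is a terminal methylene, and C6 next to it bears a methyl group and an acetyl group. What happens when they meet? Here is the step as drawn: `C/[N+:3]([CH2-:8])=[CH:9]/[C:7](C)=O.CC(=O)[C:6](C)=[CH2:1]>>CC(=O)[C@@:6]1(C)[C@@H:9]([C:7](C)=O)[N:3](C)[CH2:8][CH2:1]1`. C9-C6 forms and C8-C1 forms. The product, `CC(=O)[C@H]1N(C)CC[C@@]1(C)C(C)=O`, holds a five-membered ring with one nitrogen in it.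

The step drawn here, read from left to right, is a 1,3-dipolar cycloaddition of an azomethine ylide to an alkene.

What would you expect from the structures alone? The forecaster reasoned that the acetyl group on C9 would raise the barrier above that of a ylide without such a group. A further cost was expected at C6, the carbon that would end up quaternary. The forecaster reasoned that two pi bonds would give way to two sigma bonds. The high-energy ylide would be quenched and the step should run downhill. The lost conjugation of the enone would offset part of that gain.

From here on, energies are given in electronic energy at ωB97M-V/def2-TZVP//B3LYP-D3(BJ)/def2-SVP in the gas phase and a barrier is counted from the separated molecules, unless something else is named. How high is the saddle point? The calculation finds a barrier that comes to 2.5 kcal/mol above the separated molecules, in electronic energy at ωB97M-V/def2-TZVP//B3LYP-D3(BJ)/def2-SVP in the gas phase. The blind forecast of 9.0 kcal/mol for the barrier in electronic energy above the separated molecules at ωB97M-V/def2-TZVP//B3LYP-D3(BJ)/def2-SVP in the gas phase was 6.5 kcal/mol too high.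

You can quote that same saddle point in other kinds of energy. Next in line stands a barrier that comes to 4.2 kcal/mol above the separated molecules, in electronic energy with zero-point energy at ωB97M-V/def2-TZVP//B3LYP-D3(BJ)/def2-SVP in the gas phase.

The enthalpy of activation is the heat you must supply at constant pressure to carry the reactants to the saddle point, thermal motion included. For that quantity you read a barrier that comes to 3.5 kcal/mol above the separated molecules, in enthalpy at ωB97M-V/def2-TZVP//B3LYP-D3(BJ)/def2-SVP in the gas phase.

And free energy? Here you meet a barrier that comes to 17.9 kcal/mol above the separated molecules, in free energy (harmonic, 1 atm) at ωB97M-V/def2-TZVP//B3LYP-D3(BJ)/def2-SVP in the gas phase. At B3LYP-D3(BJ)/def2-SVP in the gas phase, free energy (harmonic, 1 atm) in place of electronic energy raises the barrier, counted from the separated molecules, by 15.4 kcal/mol. Treat the low modes after Grimme and you read a barrier that comes to 18.2 kcal/mol above the separated molecules, in free energy (low modes after Grimme, 1 atm) at ωB97M-V/def2-TZVP//B3LYP-D3(BJ)/def2-SVP in the gas phase. Switch the standard state and the harmonic treatment gives a barrier that comes to 16.0 kcal/mol above the separated molecules, in free energy (harmonic, 1 M) at ωB97M-V/def2-TZVP//B3LYP-D3(BJ)/def2-SVP in the gas phase. The low modes after Grimme, on that same standard state, give a barrier that comes to 16.3 kcal/mol above the separated molecules, in free energy (low modes after Grimme, 1 M) at ωB97M-V/def2-TZVP//B3LYP-D3(BJ)/def2-SVP in the gas phase.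

Where does the step lead? The path ends with a reaction energy of -45.1 kcal/mol between the minima at the two ends of the path, in electronic energy at ωB97M-V/def2-TZVP//B3LYP-D3(BJ)/def2-SVP in the gas phase. The same minima show a reaction energy of -35.0 kcal/mol between the minima at the two ends of the path, in electronic energy at B3LYP-D3(BJ)/def2-SVP in the gas phase. The two sides show a reaction energy of -53.5 kcal/mol between the separate, relaxed molecules of the two sides, in electronic energy at ωB97M-V/def2-TZVP//B3LYP-D3(BJ)/def2-SVP in the gas phase. The blind forecast of -42.0 kcal/mol for the reaction energy in electronic energy between the separate, relaxed molecules of the two sides at ωB97M-V/def2-TZVP//B3LYP-D3(BJ)/def2-SVP in the gas phase was 11.5 kcal/mol too high.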